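Between the two sides of `NC(=O)O[CH:1]=[O:8].C=[CH2:6]>>C=[CH:6][CH:1](OC(N)=O)[OH:8]`, C1-C6 and O8-H6 have to be made and C6-H6 has to be broken, while C1-O8 drops to a single bond. What is called its class here: steps of two public data sets, computed anew, whose bonds form, break and change in order between the same elements and in the same pattern as this one's.

The molecule that carries the carbonyl end of the change, `NC(=O)O[CH:1]=[O:8]`, is built from two acyl units that share one oxygen atom: a formyl group and a carbamoyl group. The formyl carbon, C1, bears one hydrogen, the doubly bonded O8 and the bridging oxygen. That bridging oxygen leads on to the carbamoyl carbon, which carries its own carbonyl oxygen and an unsubstituted amino group. This second carbonyl group and the amino group take no part in the bonds that change. The other molecule, `C=[CH2:6]`, is ethene: two carbons joined by a double bond, each with two hydrogens. One of these carbons is C6, and H6 is one of the two hydrogens on it. The other carbon of ethene carries no label, and its double bond to C6 is drawn on both sides of the reaction.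

The hydrogen H6 goes over from C6 to O8, and C6 attaches to C1, so ethene adds across the carbon-oxygen double bond of the formyl group through one of its carbon-hydrogen bonds. At the saddle point the reacting atoms C1, C6, H6 and O8 form a ring of four atoms. In the product, `C=[CH:6][CH:1]([OH:8])OC(N)=O`, O8 is a hydroxyl oxygen and C1 bears a new vinyl group, of which C6 is the inner carbon.

Both barriers are electronic energies in the gas phase, counted from the separated molecules, on geometries from B3LYP-D3(BJ)/def2-SVP. +0.7 kcal/mol: by so much this step's barrier moves from M06-2X/def2-TZVP, 74.3 kcal/mol, to ωB97M-V/def2-TZVP, 75.0 kcal/mol. Its class, 89 steps computed alike, has a median of +0.6 kcal/mol for that change, with eight of ten from -0.9 kcal/mol to +1.2 kcal/mol: this step lies inside that span. A next step of this class computed alike: its barrier at M06-2X/def2-TZVP plus the class's median, give or take 1.5 kcal/mol, is what to expect at ωB97M-V/def2-TZVP: it held in eight of ten or more of these steps. For this step the sum is 74.9 kcal/mol and the barrier at ωB97M-V/def2-TZVP 75.0 kcal/mol: 0.1 kcal/mol apart, within the allowance; with nothing added the two barriers lie 0.7 kcal/mol apart; this step is one of the 89 steps counted.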